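I start with the drawing, and with what sits around the reacting atoms. `COC(OC)[N+:2]([BH3-:3])=[CH2:9]>>COC(OC)[N:2]([BH2:3])[CH3:9]` N2 carries three groups: B3, the methylene carbon C9 through a double bond, and a carbon with two methoxy groups on it. B3 carries three hydrogens, and H3 is one of them. N2 bears a formal plus charge and B3 a formal minus charge. C9 carries two hydrogens. C9 and B3 are both bonded to N2, so H3 has to move from one neighbour of N2 to the other. H3-C9 forms. B3-H3 breaks. C9-N2 drops to a single bond. The right side of the drawing shows neither formal charge.

As drawn, from left to right, this step is a hydride shift from boron to carbon in the Lewis adduct of a borane and an imine. The step starts from the Lewis adduct of the borane and the imine, and the B-N bond stays; the saddle point and the path are computed here for that adduct alone, in the gas phase.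

Now I list what is open. How stretched is the breaking bond at the saddle point? How close is H3 to its new partner there? Where does that point lie between the two ends? How high is it, and where does the step finish?

I take the distances. The optimised saddle point has lengths of 2.04 Å for H3-C9 and 1.26 Å for B3-H3 at the transition state. I need the end points to read those. The reactant has B3-H3 measuring 1.22 Å at the reactant end of the path. The product has H3-C9 measuring 1.10 Å at the product end of the path.

Next, how far has each bond come? By bond order is meant the Wiberg bond order in the IAO basis, by charge the IAO charge, at B3LYP-D3(BJ)/def2-SVP. The saddle point carries an H3-C9 bond order of 0.08 at the transition state and a B3-H3 bond order of 0.83. H3-C9 has made 8% of its change in bond order. B3-H3 has made 15% of its change in bond order. The two forming and breaking bonds have made 11% of their change in bond order on average. That places the saddle point on the path: the transition state is early.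

What about the two bonds at N2? Here the calculation has a C9-N2 bond order of 1.55 at the transition state and a B3-N2 bond order of 0.65.

Which atoms give up electrons on the way there? I compare each atom with itself. Boron goes with a charge of -0.36 e on B3 at the reactant end of the path, and then a charge of -0.28 e on B3 at the transition state. The receiving carbon goes with a charge of -0.07 e on C9 at the reactant end of the path, and then a charge of 0.03 e on C9 at the transition state.

What moves at the saddle point? The calculation has a single imaginary frequency of 385i cm-1. Of the stretching of the two forming and breaking bonds in the imaginary mode, H3-C9 makes up 99%. Is there any intermediate on the way? The path has a single stage.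

Now the height. Energies are given in electronic energy at B3LYP-D3(BJ)/def2-TZVP//B3LYP-D3(BJ)/def2-SVP in the gas phase and a barrier is counted from the minimum at the reactant end of the path, unless something else is named. The climb comes out as a 26.4 kcal/mol barrier in electronic energy above the minimum at the reactant end of the path at B3LYP-D3(BJ)/def2-TZVP//B3LYP-D3(BJ)/def2-SVP in the gas phase. Where does the step end? The calculation closes it with a reaction energy of -28.8 kcal/mol in electronic energy between the minima at the two ends of the path at B3LYP-D3(BJ)/def2-TZVP//B3LYP-D3(BJ)/def2-SVP in the gas phase.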